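`C/[N:1]=[N+:4](\C)[N-:3]C(=O)CC#N.Cl[C:6]#[CH:2]`

The ring to watch has five atoms: N1, N4, N3, C6 and C2. Note for later me: read the drawing slowly, the labels run out of sequence around it. The step as drawn: `C/[N:1]=[N+:4](\C)[N-:3]C(=O)CC#N.Cl[C:6]#[CH:2]>>C[N:1]1[N:4](C)[N:3](C(=O)CC#N)[C:6](Cl)=[CH:2]1`.

As drawn, from left to right, this step is a 1,3-dipolar cycloaddition of an azimine to an alkyne.

The left partner, `C/[N:1]=[N+:4](\C)[N-:3]C(=O)CC#N`, is a chain of three nitrogens in the sequence N1, N4, N3. N1 carries a methyl group and is drawn double to N4. N4 carries the other methyl group and the formal plus charge. N3 has the formal minus charge and carries the acyl group, whose methylene end holds the cyano group. The right partner, `[CH:2]#[C:6]Cl`, is C6 and C2 joined by a triple bond, with the chlorine on C6 and the hydrogen on C2.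

Each end of the chain meets one carbon: N1 bonds to C2, N3 bonds to C6. Note the pairing: the nitrogen with the acyl group goes to the carbon with the chlorine, the nitrogen with a methyl group goes to the carbon with the hydrogen. Two bonds form, N1-C2 and N3-C6, so a ring closes. N1-N4 drops to a single bond. C2-C6 is drawn triple on the left and double on the right. In `C[N:1]1[CH:2]=[C:6](Cl)[N:3](C(=O)CC#N)[N:4]1C` the formal charges are gone: N1, N4 and N3 each keep their substituent, C6 keeps the chlorine, C2 keeps the hydrogen.

Energies come next. Unless something else is named, an energy here is an electronic energy at B3LYP-D3(BJ)/def2-SVP in the gas phase, and a barrier is counted from the complex of the two partners. For the bonds, by bond order is meant the Wiberg bond order in the IAO basis. The path runs in one stage.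

Where does the transition state lie? The transition state lies at 37% of the stretch of the path in which the bonds change. How high is that point? The calculation gives a barrier of 12.9 kcal/mol in electronic energy above the complex of the two partners at B3LYP-D3(BJ)/def2-SVP in the gas phase. Right beside it stands a barrier of 16.9 kcal/mol in electronic energy above the complex of the two partners at ωB97M-V/def2-TZVP//B3LYP-D3(BJ)/def2-SVP in the gas phase. How far have the bond changes come there? Judged by how far the bond changes have come at the transition state, 28% on average (under 40% early, over 60% late), the transition state is early; the per cent of the stretch says where it lies on the way, which is another measure.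

How long are N1-C2 and N3-C6 partway along, and what are their bond orders? 49% into the stretch of the path in which the bonds change, the electronic energy at B3LYP-D3(BJ)/def2-SVP in the gas phase stands at 10.9 kcal/mol above the complex of the two partners; N1-C2 is 1.97 Å long (bond order 0.53), N3-C6 is 2.12 Å long (0.39). What about N1-C2 and N3-C6 near the close of the stretch in which they change? 96% into that stretch the energy stands at -34.5 kcal/mol; N1-C2 is 1.48 Å long (bond order 1.05), N3-C6 is 1.59 Å long (0.88).

At 96% of that stretch the path is not yet at its end: the energy there lies 19.3 kcal/mol above the minimum at the product end of the path. The step has a reaction energy in electronic energy between the minima at the two ends of the path at B3LYP-D3(BJ)/def2-SVP in the gas phase that comes to -53.8 kcal/mol.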